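The bonds that have to be made and broken stand in the drawn reaction, `COC(=O)c1ccc([C@H:2]2[CH:8]=[CH:1][CH2:6][S@@:4](=O)[O:7]2)cc1>>COC(=O)c1ccc(/[CH:2]=[CH:8]/[CH:1]=[CH2:6])cc1.O=[S:4]=[O:7]`. Two bonds break: C6-S4 and C2-O7. No bond forms between atoms that start apart. Four bonds change order instead: C6-C1 rises to a double bond, C8-C2 rises to a double bond, O7-S4 rises to a double bond, and C1-C8 drops to a single bond.

Which atoms make up the ring that opens? The reactant has a six-membered ring, and walking round it gives C2, C8, C1, C6, S4 and O7, with O7 bonded back to C2. C8 and C1 share the ring's double bond. C6 is a methylene carbon bonded to S4. C2 carries one hydrogen and a benzene ring, and the ester group stands para to C2 on that benzene ring. S4 carries one other oxygen, doubly bonded, which has no label and keeps that bond.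

What comes out when the ring opens? Loss of C6-S4 and C2-O7 divides the ring into the carbon chain C2, C8, C1, C6 and the unit of S4 with its two oxygens. The chain is the diene of the product side, with the benzene ring on C2 and the double bond between C8 and C2 drawn trans. The unit is sulfur dioxide, with two sulfur-oxygen double bonds. Read from right to left, the drawing adds S4 and O7 across the two ends of the diene, C6 and C2.

What becomes of the stereocentres? C2 and S4 are stereocentres as drawn. Both are gone on the product side: C2 is a doubly bonded carbon of the diene, and S4 is the centre of sulfur dioxide.

What shape do the reacting atoms take on the way? At the saddle point they form a ring of six atoms, and the shape is endo.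

How high is this step?

No structure was relaxed in a solvent: each number there rests on single points at the gas-phase geometries and is set against the gas phase; energies are electronic, at B3LYP-D3(BJ)/def2-SVP, the barrier counted from the minimum at the reactant end of the path; 0.5 kcal/mol or less counts as about the same. The calculation gives this step a barrier of 16.5 kcal/mol in the gas phase.

For acetonitrile, the conductor-like model lowers the barrier by 0.8 kcal/mol; SMD lowers it by 0.6 kcal/mol. For toluene, the conductor-like model lowers the barrier by 0.5 kcal/mol; SMD lowers it by 0.3 kcal/mol: both count as about the same as in the gas phase. In the conductor-like model the barrier comes out about the same in acetonitrile and in toluene: 0.3 kcal/mol apart.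

By charge is meant the IAO charge. The labelled atoms are, as drawn, the ring atoms C2, C8, C1, C6, S4 and O7, and the bonds that change at them are C6-S4 and C2-O7, which break, and C6-C1, C8-C2, O7-S4 and C1-C8, which change order. At the transition state the labelled atoms bear about as much charge, signs aside, as at the reactant end of the path. Take 100 steps computed alike whose labelled atoms bear about as much charge, signs aside, at the transition state: acetonitrile in the conductor-like model lowers the barrier in 46 of them, leaves it about the same in 36 and raises it in 18; this step is among the 46 with the lower barrier; in SMD acetonitrile lowers this step's barrier.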